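Which groups sit on the reacting atoms in `N#CC[C:6](CC#N)=[S+:2][O-:1].C[C:8]#[C:9]Br>>C[C:8]1=[C:9](Br)[O:1][S:2][C:6]1(CC#N)CC#N`? The step drawn here, read from left to right, is a 1,3-dipolar cycloaddition of a sulfine (a thiocarbonyl oxide) to an alkyne. In the sulfine `N#CC[C:6](CC#N)=[S+:2][O-:1]`, C6 carries two cyanomethyl groups and a double bond to S2, and S2 carries O1. The drawing puts a positive formal charge on S2 and a negative one on O1. In the alkyne `C[C:8]#[C:9]Br`, C8 carries a methyl group and C9 carries a bromine atom.

Which bonds are new on the product side? Two bonds form. C6-C8 joins the carbon with the two cyanomethyl groups to the methyl-bearing alkyne carbon, and O1-C9 joins the oxygen to the bromine-bearing alkyne carbon.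

Which bonds are gone? No bond breaks as drawn. C6-S2 drops to a single bond, and C8-C9 is drawn triple in the alkyne and double in the product.

What does the product contain? The molecule `C[C:8]1=[C:9](Br)[O:1][S:2][C:6]1(CC#N)CC#N` is a five-membered ring of C6, S2, O1, C9 and C8, and its drawing carries no formal charges. Its C6 is bonded to two cyanomethyl carbons, to S2 and to C8.

Both levels are run on one set of geometries, from B3LYP-D3(BJ)/def2-SVP; reaction energies are differences between the separate, relaxed molecules of the two sides; all energies are electronic energies in the gas phase. At B3LYP-D3(BJ)/def2-SVP this step's reaction energy is -65.6 kcal/mol; at ωB97M-V/def2-TZVP it is -55.5 kcal/mol: a shift of +10.1 kcal/mol. Within the class, over 679 counted steps, the median shift is +11.6 kcal/mol and eight of ten fall between +9.0 kcal/mol and +13.7 kcal/mol; among those counted, this step lies inside that span. On a further step of the class, add 11.6 kcal/mol to its reaction energy at B3LYP-D3(BJ)/def2-SVP to estimate the one at ωB97M-V/def2-TZVP, give or take 2.6 kcal/mol (how far the span above reaches from its median); it is the shift's spread that the margin measures: how near either level comes to the true value is another matter. On this step: -65.6 kcal/mol plus 11.6 kcal/mol gives -54.0 kcal/mol; the calculation at ωB97M-V/def2-TZVP has -55.5 kcal/mol; 1.5 kcal/mol apart, inside the margin.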